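`C[C:1](C)=[C:6](N)[C:2](N)=[O:9]`

One bond has to be made, C1-O9, and three have to change their order, C6-C1, C2-C6 and C2-O9, in the step `C[C:1](C)=[C:6](N)[C:2](N)=[O:9]>>C[C:1]1(C)[O:9][C:2](N)=[C:6]1N`.

What changes in this step is this: a carbon-oxygen bond forms, a carbon-carbon single bond becomes a double bond, a carbon-carbon double bond becomes a single bond and a carbon-oxygen double bond becomes a single bond; the class of this step holds steps that start from one molecule, taken from a public data set and computed anew, that share one pattern of such changes with it.

Of a structure only the changing bonds, and which of them have an atom in common, decide on membership; 8 non-hydrogen atoms is the largest member's size.

What is the starting molecule? It is an open chain of three carbons, C1, C6 and C2, ending in an amide group. C1 carries two methyl groups and a double bond to C6. C6 carries an amino group and a single bond to C2. C2 is the amide carbon: it bears a second amino group and a double bond to O9.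

Which atoms have to meet? O9 and C1 stand at the two ends of the reacting chain, with C2 and C6 between them. At the saddle point the reacting atoms form a ring of four atoms.

What happens to each bond? C1-O9 forms. C6-C1 drops to a single bond, C2-C6 rises to a double bond, and C2-O9 drops to a single bond.

What is new in the product? It has a four-membered ring, closed by the new carbon-oxygen bond. C1 now bears O9 and two methyl groups, O9 links C1 to C2, and C2 and C6 each bear an amino group on the ring's double bond.

One level throughout, B3LYP-D3(BJ)/def2-SVP, gas phase, geometries and harmonic frequencies included; in this class one molecule passes through the saddle point; each barrier is taken from the minimum at the reactant end of the path.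

Vibrations keep half a quantum each even at absolute zero: the zero-point energy; its change on the way to the saddle point goes into the barrier.

This step's barrier: 59.1 kcal/mol in electronic energy, 57.3 kcal/mol with zero-point energy; the correction is -1.8 kcal/mol.

-0.9 kcal/mol is the median correction over 108 of the class's steps, and -1.6 kcal/mol to -0.3 kcal/mol holds four in five of them; the step told here lies under that range.

Taking 0.9 kcal/mol off the electronic barrier of each of these steps gave the one with zero-point energy to within 0.7 kcal/mol in at least four cases in five: the margin to keep.

For this step the median correction gives 58.2 kcal/mol, the computed barrier 57.3 kcal/mol: a gap of 0.9 kcal/mol, outside the margin.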